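The forecaster thought at once of the two methoxy groups: they should make the chain of four carbons electron-rich and the step strongly polarized.

The step as drawn is `CO[C:3](=[CH2:4])/[CH:7]=[CH:5]/OC.N#C[C:9]#[CH:2]>>CO[C:3]1=[CH:7][C@@H:5](OC)[C:9](C#N)=[CH:2][CH2:4]1`. As drawn, from left to right, this step is a Diels-Alder reaction with an alkyne as the dienophile. Partner A is `[CH2:4]=[C:3](/[CH:7]=[CH:5]/OC)OC`, which bears C3, C4, C5 and C7, and partner B is `[CH:2]#[C:9]C#N`, which bears C2 and C9.

What can be read off the drawing? The two methoxy groups stand on C3 and C5 of partner A, and the cyano group stands on C9 of partner B. C4 is the methylene end of the chain, and C2 is the terminal alkyne carbon. Two bonds form, C4-C2 and C5-C9, and the product holds a ring of six atoms. C3-C7 rises to a double bond, while C4-C3 and C7-C5 drop to single bonds and C2-C9 drops from a triple to a double bond.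

What should the transition state look like? The forecaster reasoned that the methoxy group directly on C5 would make C5-C9 the more advanced bond. It expected the two lengths to sit apart, with C5-C9 the shorter and C4-C2 the longer of the pair. The forecaster pictured a transition state of central character.

How high should the barrier be? The forecaster reasoned that two methoxy groups on the chain would lower it. It thought that partner B would be a good dienophile but no outstanding one, and that an alkyne would react less readily than an alkene. From these points the forecaster inferred a figure for the barrier.

Now the saddle point itself. The calculation locates it with a single imaginary frequency of 423i cm-1. Along the forming bonds the optimised structure has C4-C2 at 1.99 Å at the transition state. The forecast of 2.45 Å for C4-C2 was 0.46 Å too long. The other forming bond comes in at C5-C9 at 2.82 Å. The forecast of 2.10 Å for C5-C9 was 0.72 Å too short.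

Charges are IAO charges and bond orders are Wiberg bond orders in the IAO basis, at B3LYP-D3(BJ)/def2-SVP. How far have the bonds come at this point? The two new contacts show a C4-C2 bond order of 0.47 at the transition state and a C5-C9 bond order of 0.09. Inside partner A the same structure has a C3-C7 bond order of 1.25, a C4-C3 bond order of 1.36 and a C7-C5 bond order of 1.54. C4-C2 has covered 45% of the way to its product bond order, and C5-C9 has covered 9% of the way to its product bond order. On average the two forming bonds stand at 27% of their change in bond order. The blind forecast that the transition state would be central does not hold: the transition state is early.

What does the motion across the saddle look like? C4-C2 makes up 95% of the stretching of the two forming bonds in the imaginary mode, and C5-C9 makes up 5% of the stretching of the two forming bonds in the imaginary mode. The two forming bonds give a synchronicity of 0.35 at the transition state. The path has a single stage, and along the path C5-C9 lags behind C4-C2.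

How much charge has crossed between the molecules by then? Partner A has given up 0.30 e of charge at the transition state, and partner B has taken up 0.30 e of charge at the transition state. Atom by atom, the methylene end shows a charge of -0.44 e on C4 at the reactant end of the path and then a charge of -0.34 e on C4 at the transition state. The carbon that bears the cyano group shows a charge of -0.06 e on C9 at the reactant end of the path and then a charge of -0.15 e on C9 at the transition state.

That leaves the energies. The level is ωB97M-V/def2-TZVP//B3LYP-D3(BJ)/def2-SVP in the gas phase, the energies are given in electronic energy and a barrier is counted from the separated molecules, unless something else is named. Across the whole step the calculation arrives at a reaction energy that comes to -62.5 kcal/mol between the separate, relaxed molecules of the two sides, in electronic energy at ωB97M-V/def2-TZVP//B3LYP-D3(BJ)/def2-SVP in the gas phase. And the climb to the saddle point? One set of structures, the saddle point and the minima on both sides as optimised at B3LYP-D3(BJ)/def2-SVP, gives a barrier in electronic energy above the separated molecules in the gas phase of 8.9 kcal/mol at B3LYP-D3(BJ)/def2-SVP, 7.5 kcal/mol at B3LYP-D3(BJ)/6-31G(d), 13.4 kcal/mol at M06-2X/6-31G(d), 13.6 kcal/mol at ωB97X-D/def2-SVP and 17.7 kcal/mol at ωB97M-V/def2-TZVP. The blind forecast of 16.0 kcal/mol for the barrier in electronic energy above the separated molecules at ωB97M-V/def2-TZVP//B3LYP-D3(BJ)/def2-SVP in the gas phase was 1.7 kcal/mol too low, which counts as a hit.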